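The forecaster could see the structures and the bonds that change, and it could see no number of the calculation. The drawing in front of it is this: `[CH3:8][OH:5].FC(F)[C:6](C1CCCC1)=[O:7]>>[CH2:8]=[O:5].FC(F)[C@@H:6](C1CCCC1)[OH:7]`. The step drawn here, read from left to right, is an uncatalysed transfer of two hydrogens from an alcohol to a carbonyl group. Partner A is `[CH3:8][OH:5]`, which bears H8, O5, C8 and H5, and partner B is `[O:7]=[C:6](C(F)F)C1CCCC1`, which bears C6 and O7.

What can anyone read off that drawing? C6 bears the difluoromethyl group and the cyclopentyl ring. H8-C8 and O5-H5 break. H8-C6 and H5-O7 form. C8-O5 rises to a double bond, and C6-O7 drops to a single bond. What has to be known beyond this is how high the climb is, how long the changing bonds are at the saddle point, and what that point looks like.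

The forecaster reasoned that a step with no metal or acid to polarize the carbonyl group would be costly. It reasoned that the difluoromethyl group would make C6 more electrophilic and trim the barrier somewhat. It judged partner A a poor hydride donor, and it thought that the electron-poor partner B would roughly offset this. The forecaster concluded that the transition state should sit near the middle of the path. It expected H8-C8 to be moderately stretched there. It thought that H5-O7 would be somewhat advanced, since the transfer of the proton between oxygens should run ahead of the transfer of H8 between carbons.

Now the calculation, whose terms need fixing before anything is compared. Energies are given in free energy (low modes after Grimme, 1 atm) at ωB97M-V/def2-TZVP//B3LYP-D3(BJ)/def2-SVP in the gas phase, unless something else is named, and a barrier is counted from the complex of the two partners. Is there a single saddle to measure at all? The path runs in one stage. The saddle point carries a single imaginary frequency of 1467i cm-1.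

How do the frontier orbitals of the two partners face each other? The gap from the HOMO of partner B to the LUMO of partner A at B3LYP-D3(BJ)/def2-SVP, 8.8 eV, is larger than the gap from the HOMO of partner A to the LUMO of partner B at B3LYP-D3(BJ)/def2-SVP, 5.9 eV. What does it cost to bend the partners into place? Here the electronic distortion energy of partner A at B3LYP-D3(BJ)/def2-SVP in the gas phase, 48.3 kcal/mol, is larger than that of partner B, 17.4 kcal/mol. Against that price stands an electronic interaction energy of -45.6 kcal/mol between the two distorted partners at the transition state at B3LYP-D3(BJ)/def2-SVP in the gas phase. The 48.3 kcal/mol of electronic energy to distort partner A, the 17.4 kcal/mol of electronic energy to distort partner B and the electronic interaction energy of -45.6 kcal/mol between them add up to the barrier of 20.1 kcal/mol in electronic energy above the separated molecules at B3LYP-D3(BJ)/def2-SVP in the gas phase. The full climb needs its own number, and the calculation arrives at a barrier in free energy (low modes after Grimme, 1 atm) above the complex of the two partners at ωB97M-V/def2-TZVP//B3LYP-D3(BJ)/def2-SVP in the gas phase that comes to 33.2 kcal/mol. The blind forecast of 37.0 kcal/mol for the barrier in free energy (low modes after Grimme, 1 atm) above the complex of the two partners at ωB97M-V/def2-TZVP//B3LYP-D3(BJ)/def2-SVP in the gas phase came out 3.8 kcal/mol too high. And the two ends of the path, how do they compare? Between them stands a reaction energy in free energy (low modes after Grimme, 1 atm) between the minima at the two ends of the path at ωB97M-V/def2-TZVP//B3LYP-D3(BJ)/def2-SVP in the gas phase that comes to 3.5 kcal/mol.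

Next the lengths, beginning with the bond that C8 has to give up. The path opens with H8-C8 at 1.11 Å at the reactant end of the path, and the saddle point has H8-C8 at 1.34 Å at the transition state. The forecast of 1.38 Å for H8-C8 came out 0.04 Å too long, which counts as a hit. The bond to O7 is measured against its finished state: the path closes with H5-O7 at 0.97 Å at the product end of the path, and the saddle point has H5-O7 at 1.18 Å at the transition state. The forecast of 1.15 Å for H5-O7 came out 0.03 Å too short, which counts as a hit. What of the two remaining bonds? The optimised structure also has H8-C6 at 1.34 Å and O5-H5 at 1.20 Å.

A yardstick comes next: bond orders are Wiberg bond orders in the IAO basis and charges are IAO charges, at B3LYP-D3(BJ)/def2-SVP. How far has each bond travelled? The bond order of H8-C6 at the transition state, 0.45, and that of H5-O7, 0.45, are about the same, and the bond order of H8-C8 at the transition state, 0.47, and that of O5-H5, 0.42, are about the same. What of the two carbon-oxygen bonds? The saddle point has a C8-O5 bond order of 1.34 at the transition state and a C6-O7 bond order of 1.29. Set against the whole road, H8-C6 has covered 49% of the way to its product bond order, and H8-C8 has covered 50% of the way to its product bond order. On average the four forming and breaking bonds stand at 51% of their change in bond order. H8-C6, H5-O7, H8-C8 and O5-H5 are about equally far along at the transition state. The blind forecast that the transition state would be central holds: this is a central transition state.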